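The bonds to be made and broken carry their atom labels in the reaction as drawn: `C[S@:3](=[O:5])[CH2:7][CH2:2]c1ccc(Br)cc1>>C[S:3][OH:5].Brc1ccc([CH:2]=[CH2:7])cc1`. As drawn, from left to right, this step is a sulfoxide syn elimination. The reactant `C[S@:3](=[O:5])[CH2:7][CH2:2]c1ccc(Br)cc1` is a single open-chain molecule with a sulfoxide at one end and a benzene ring at the other. Its sulfur, S3, carries three groups: a methyl group, the oxygen O5 and the methylene carbon C7. S3 is a stereocentre, and the drawing fixes its configuration. C7 is joined to C2, a second methylene carbon, and C2 bears the ring, whose bromine stands para to C2. The chain between sulfur and ring is two carbons long, with C7 on the sulfur side and C2 on the ring side. One of the two hydrogens on C2 is named H2, and O5 is the atom that receives it. H2-O5 forms and H2-C2 breaks. C7-S3 breaks in the same step, which parts the sulfur fragment from the carbon chain. C2-C7 rises to a double bond, and S3-O5 drops to a single bond. No bond at the methyl group, in the ring or at the bromine changes. The one molecule gives two: methanesulfenic acid `C[S:3][OH:5]`, in which S3 has just two neighbours, the methyl group and O5, and O5 bears the former H2; and para-bromostyrene `[CH2:7]=[CH:2]c1ccc(Br)cc1`, in which C2 bears the ring and one hydrogen, and C7 is a terminal methylene end. B3LYP-D3(BJ)/def2-SVP, gas phase, for energies, geometries and harmonic frequencies alike; in this class one molecule passes through the saddle point, and both barriers count from the reactant at its lowest located minimum. The energy that vibrations keep at absolute zero, the zero-point energy, differs between starting point and saddle point: that difference is added. The barrier goes from 23.6 kcal/mol in electronic energy to 19.5 kcal/mol with zero-point energy: by -4.1 kcal/mol. 66 reactions counted for the class: a median correction of -4.0 kcal/mol, four in five between -4.3 kcal/mol and -3.6 kcal/mol. Taking 4.0 kcal/mol off the electronic barrier of each of these reactions gave the one with zero-point energy to within 0.4 kcal/mol in at least four cases in five: the margin to keep. Here: 19.6 kcal/mol with the median correction, 19.5 kcal/mol by the calculation: 0.1 kcal/mol apart, inside the margin. This step's electronic barrier is better taken from ωB97M-V/def2-TZVP, which on the same geometries gives 34.5 kcal/mol.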